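How high is the barrier of `F/[CH:8]=[CH:2]/[CH:6]=[CH2:3].C[C:9]#[C:7]C#N>>C[C:9]1=[C:7](C#N)[CH2:3][CH:6]=[CH:2][C@@H:8]1F`, and how far does that number differ from one level of theory to the next?

Start with the bonds. Two new bonds have to be made: C3-C7 forms between the methylene end of `[CH2:3]=[CH:6]/[CH:2]=[CH:8]/F` and the carbon that bears the cyano group, and C8-C9 forms between the carbon that bears fluorine and the carbon that bears the methyl group. The remaining changes can be read off the drawing. C3-C6 drops to a single bond, C2-C8 drops to a single bond, and C6-C2 rises to a double bond. C7-C9 is drawn as a triple bond in `C[C:9]#[C:7]C#N` and as a double bond in the product, `C[C:9]1=[C:7](C#N)[CH2:3][CH:6]=[CH:2][C@@H:8]1F`. Walk around that product through C3, C6, C2, C8, C9 and C7, and you have a six-membered ring.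

The step drawn here, read from left to right, is a Diels-Alder reaction with an alkyne as the dienophile.

At the saddle point, the reacting atoms form a ring of six atoms. That saddle point and the minima on both sides were optimised at B3LYP-D3(BJ)/def2-SVP, and every other level in this answer is a single point on those geometries. Three questions are open. How high is the barrier at each level? What is the reaction energy at each? How large is each shift against the geometry's own level?

Here the level is B3LYP-D3(BJ)/def2-SVP in the gas phase, energies are told in electronic energy and a barrier is measured from the separated molecules, save where something else is named. The step has a barrier that comes to 16.4 kcal/mol in electronic energy above the separated molecules at B3LYP-D3(BJ)/def2-SVP in the gas phase. Over the whole step, the calculation gives a -61.7 kcal/mol reaction energy in electronic energy between the separate, relaxed molecules of the two sides at B3LYP-D3(BJ)/def2-SVP in the gas phase.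

Now take the level that differs from the geometry's own in its basis set alone. Here the step has a barrier that comes to 15.2 kcal/mol in electronic energy above the separated molecules at B3LYP-D3(BJ)/6-31G(d)//B3LYP-D3(BJ)/def2-SVP in the gas phase. Over the whole step, there is a -62.8 kcal/mol reaction energy in electronic energy between the separate, relaxed molecules of the two sides at B3LYP-D3(BJ)/6-31G(d)//B3LYP-D3(BJ)/def2-SVP in the gas phase. Going from B3LYP-D3(BJ)/def2-SVP to B3LYP-D3(BJ)/6-31G(d)//B3LYP-D3(BJ)/def2-SVP, in electronic energy in the gas phase, lowers the barrier, counted from the separated molecules, by 1.2 kcal/mol.

Two levels remain, and each differs from the geometry's own in both functional and basis set. Take M06-2X/6-311+G(d,p) next. The step has a barrier that comes to 20.0 kcal/mol in electronic energy above the separated molecules at M06-2X/6-311+G(d,p)//B3LYP-D3(BJ)/def2-SVP in the gas phase. Its energy change from one side to the other is a -62.1 kcal/mol reaction energy in electronic energy between the separate, relaxed molecules of the two sides at M06-2X/6-311+G(d,p)//B3LYP-D3(BJ)/def2-SVP in the gas phase. Going from B3LYP-D3(BJ)/def2-SVP to M06-2X/6-311+G(d,p)//B3LYP-D3(BJ)/def2-SVP, in electronic energy in the gas phase, raises the barrier, counted from the separated molecules, by 3.6 kcal/mol.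

That leaves ωB97X-D/6-311+G(d,p). Here the step has a barrier that comes to 22.4 kcal/mol in electronic energy above the separated molecules at ωB97X-D/6-311+G(d,p)//B3LYP-D3(BJ)/def2-SVP in the gas phase. Over the whole step, there is a -64.1 kcal/mol reaction energy in electronic energy between the separate, relaxed molecules of the two sides at ωB97X-D/6-311+G(d,p)//B3LYP-D3(BJ)/def2-SVP in the gas phase. Going from B3LYP-D3(BJ)/def2-SVP to ωB97X-D/6-311+G(d,p)//B3LYP-D3(BJ)/def2-SVP, in electronic energy in the gas phase, raises the barrier, counted from the separated molecules, by 6.0 kcal/mol.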